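In `C[C@:1]1(c2c(F)c(F)c(F)c(F)c2F)[CH2:9][C:7](=O)[O:8]1>>C[C:1](c1c(F)c(F)c(F)c(F)c1F)=[CH2:9].O=[C:7]=[O:8]`, which bonds between the labelled atoms have to be broken, which change their order, and what stands at those atoms?

The step drawn here, read from left to right, is a loss of carbon dioxide from a beta-lactone ([2+2] cycloreversion to an alkene).

Two bonds have to be broken, C9-C7 and C1-O8, and two others rise to double bonds, C9-C1 and O8-C7. Nothing is drawn as a bond between atoms that are unbonded in the reactant, and all four bonds named belong to a single ring. That ring is the four-membered lactone ring of `C[C@:1]1(c2c(F)c(F)c(F)c(F)c2F)[CH2:9][C:7](=O)[O:8]1`, which runs C1, C9, C7, O8 and back to C1.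

C1 is a quaternary carbon with a configuration drawn at it. Besides its two ring bonds, to C9 and to O8, it carries a methyl group and a pentafluorophenyl group. The aryl group is a six-carbon benzene ring joined directly to C1, with fluorine on each of the five remaining ring positions. C9 is a methylene carbon with two hydrogens, placed between C1 and C7. C7 is the carbonyl carbon: it bears a carbonyl oxygen outside the ring and has single bonds to C9 and O8. O8 is the ring oxygen of the ester group, linking C7 to C1.

The two broken bonds lie opposite each other in the ring, and they divide it into two pairs of atoms, C1 with C9 and C7 with O8. Every carbon-hydrogen and carbon-fluorine bond is the same on both sides of the arrow. New in `[CH2:9]=[C:1](C)c1c(F)c(F)c(F)c(F)c1F` is the double bond C9-C1, which gives C1 a methyl group, the aryl group and a terminal methylene group. New in `O=[C:7]=[O:8]` is the double bond O8-C7, which leaves C7 bearing two doubly bonded oxygens.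

Counted from the reactant at its lowest located minimum; in this class one molecule passes through the saddle point; all at B3LYP-D3(BJ)/def2-SVP, geometries and harmonic frequencies too, as an ideal gas at 298.15 K and 1 atm.

Added here are the changes in zero-point energy and thermal enthalpy and the entropy term, which is minus the temperature times the change in entropy.

In electronic energy 33.6 kcal/mol, in free energy 31.0 kcal/mol: this reaction's correction comes to -2.6 kcal/mol.

The entropy term alone comes to -0.7 kcal/mol: a single molecule keeps its translation and nearly all its rotation on the way to the saddle point.

170 reactions of the class are counted: their median correction is -2.9 kcal/mol, and four of five run from -3.4 kcal/mol to -2.3 kcal/mol; here it lies inside that range.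

For a further reaction of the class: its electronic barrier less 2.9 kcal/mol, margin 0.6 kcal/mol: enough in at least four of five counted reactions.

Here: 30.7 kcal/mol with the median correction, 31.0 kcal/mol by the calculation: 0.3 kcal/mol apart, inside the margin.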